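Start with the two molecules as drawn. The furan `Cl[c:1]1[cH:6][cH:2][cH:8]o1` carries a chlorine on C1, next to the ring oxygen; its other carbon beside that oxygen, C8, carries only hydrogen. The quinone `O=C1[CH:4]=[CH:9]C(=O)C(F)=C1` has two ring double bonds. One bears a fluorine; the other, C9-C4, carries only hydrogens and lies between the two carbonyl groups. This second double bond is the one that reacts.

Two new bonds close a ring: C1-C9 forms at the chlorinated carbon, and C8-C4 forms at the plain one. Inside the furan, C1-C6 drops to a single bond, C2-C8 drops to a single bond, and C6-C2 rises to a double bond. On the quinone side, C9-C4 drops to a single bond. The reacting atoms form a ring of six atoms at the transition state, which has the exo shape, and the product is the oxygen-bridged adduct `O=C1C=C(F)C(=O)[C@@H]2[C@H]1[C@H]1C=C[C@]2(Cl)O1`.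

How high is the barrier? From which starting point is it counted? What do other levels give for the same geometries?

To fix the terms, energies are given in electronic energy at ωB97M-V/def2-TZVP//B3LYP-D3(BJ)/def2-SVP in the gas phase, unless something else is named, and a barrier is counted from the separated molecules. On those terms the calculation finds a barrier of 15.4 kcal/mol in electronic energy above the separated molecules at ωB97M-V/def2-TZVP//B3LYP-D3(BJ)/def2-SVP in the gas phase.

Now the starting point of the count. What does the climb come to once the two molecules have already met? Counted that way, the reaction has a barrier of 22.1 kcal/mol in electronic energy above the complex of the two partners at ωB97M-V/def2-TZVP//B3LYP-D3(BJ)/def2-SVP in the gas phase.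

Next, the level of theory on unchanged geometries. Side by side, the barrier in electronic energy above the separated molecules in the gas phase, always with the saddle point and the minima on both sides as optimised at B3LYP-D3(BJ)/def2-SVP, comes to 11.6 kcal/mol at B3LYP-D3(BJ)/def2-SVP, 11.1 kcal/mol at PBE0-D3(BJ)/def2-TZVP, 18.5 kcal/mol at ωB97X-D/def2-TZVP and 15.4 kcal/mol at ωB97M-V/def2-TZVP. Taking the shifts one at a time, set against B3LYP-D3(BJ)/def2-SVP, PBE0-D3(BJ)/def2-TZVP//B3LYP-D3(BJ)/def2-SVP moves the barrier, counted from the separated molecules, by 0.6 kcal/mol, which counts as about the same, both in electronic energy in the gas phase. For the other functional compared this way, set against B3LYP-D3(BJ)/def2-SVP, ωB97X-D/def2-TZVP//B3LYP-D3(BJ)/def2-SVP raises the barrier, counted from the separated molecules, by 6.9 kcal/mol, both in electronic energy in the gas phase.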